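Two bonds have to be made in `c1ccc([N+:9](=[CH2:8])[O-:7])cc1.COC[C:6]#[N:3]>>COC[C:6]1=[N:3][CH2:8][N:9](c2ccccc2)[O:7]1`: C8-N3 and O7-C6. None breaks. The C8-N9 double bond drops to a single bond, and the N3-C6 triple bond is drawn as a double bond in the product.

As drawn, from left to right, this step is a 1,3-dipolar cycloaddition of a nitrone to a nitrile.

Partner A is `[CH2:8]=[N+:9]([O-:7])c1ccccc1`, which bears O7, C8 and N9, and partner B is `COC[C:6]#[N:3]`, which bears N3 and C6. In partner A, N9 carries a phenyl ring and O7, and C8 is a methylene end. In partner B, C6 carries a methoxymethyl group. C8 ends up on N3 and O7 on C6, so a ring of five atoms closes: C6, N3, C8, N9 and O7. Do the two new bonds grow at one pace? Which partner gives electrons to the other? What does it cost to bend each partner into shape?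

How long are the new bonds at the saddle point? The optimised structure has C8-N3 at 2.03 Å and O7-C6 at 1.93 Å at the transition state. The product has C8-N3 at 1.45 Å at the product end of the path and O7-C6 at 1.37 Å.

How far has each bond come? Bond orders are Wiberg bond orders in the IAO basis and charges are IAO charges, at B3LYP-D3(BJ)/def2-SVP. The bond order of C8-N3 at the transition state, 0.40, and that of O7-C6, 0.39, are about the same, and the two forming bonds have made 38% of their change in bond order on average at the transition state. Along the path C8-N3 and O7-C6 change together, and the path runs in one stage.

What of the other bonds in the ring? The saddle point has a bond order of 2.44 for N3-C6 at the transition state, a bond order of 1.37 for C8-N9 and a bond order of 1.13 for N9-O7.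

Where between reactant and product does this point lie? The transition state is early.

Which partner gives electrons? In the calculation, partner A has given up 0.05 e of charge at the transition state, and partner B has taken up 0.05 e of charge at the transition state.

Now the energy. Energies are given in free energy (low modes after Grimme, 1 M) at ωB97M-V/def2-TZVP//B3LYP-D3(BJ)/def2-SVP in the gas phase, unless something else is named, and a barrier is counted from the complex of the two partners. Bending each partner into shape has its price: the electronic distortion energy of partner B at B3LYP-D3(BJ)/def2-SVP in the gas phase, 7.1 kcal/mol, is smaller than that of partner A, 15.8 kcal/mol. Against that cost stands an electronic interaction energy of -18.5 kcal/mol between the two distorted partners at the transition state at B3LYP-D3(BJ)/def2-SVP in the gas phase.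

How high is the barrier? The calculation arrives at an 18.5 kcal/mol barrier in free energy (low modes after Grimme, 1 M) above the complex of the two partners at ωB97M-V/def2-TZVP//B3LYP-D3(BJ)/def2-SVP in the gas phase.

Where does the step end? The path closes with a -18.2 kcal/mol reaction energy in free energy (low modes after Grimme, 1 M) between the minima at the two ends of the path at ωB97M-V/def2-TZVP//B3LYP-D3(BJ)/def2-SVP in the gas phase.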